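Notes to self, so I can find this again. The ring in which the bonds change, at the saddle point of `Cl/[CH:3]=[CH:9]/[CH:5]=[CH2:1].COC(=O)C[CH:2]=[O:6]>>COC(=O)C[C@@H:2]1[C@@H:3](Cl)[CH:9]=[CH:5][CH2:1][O:6]1`, has six atoms: C3, C9, C5, C1, O6 and C2, in that sequence around it. This saddle point is the exo one.

On the diene `[CH2:1]=[CH:5]/[CH:9]=[CH:3]/Cl` the two ends are C3, which carries the chlorine, and C1, a methylene end. In `COC(=O)C[CH:2]=[O:6]` the reacting part is the carbon-oxygen double bond between C2 and O6, and C2 also carries the methylene that leads to the ester group. Two bonds form: C3-C2 forms and C1-O6 forms. C2-O6 drops to a single bond, C3-C9 drops to a single bond, C5-C1 drops to a single bond, and C9-C5 rises to a double bond.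

The step drawn here, read from left to right, is a hetero-Diels-Alder reaction of a diene with a heterodienophile.

The structures come from B3LYP-D3(BJ)/def2-SVP: the saddle point and the minima on both sides were optimised there, and every other level below is a single point on those structures. How high is this saddle point above the separated molecules at each level? How far apart do the levels put it? What does a change of basis set do here, and what does a change of functional do?

Here the level is B3LYP-D3(BJ)/def2-SVP in the gas phase, energies are told in electronic energy and a barrier is measured from the separated molecules, save where something else is named.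

Shifts first, barriers afterwards. Same functional, other basis set: going from B3LYP-D3(BJ)/def2-SVP to B3LYP-D3(BJ)/def2-TZVP//B3LYP-D3(BJ)/def2-SVP, in electronic energy in the gas phase, raises the barrier, counted from the separated molecules, by 6.1 kcal/mol. Other functional, original basis set: going from B3LYP-D3(BJ)/def2-SVP to ωB97X-D/def2-SVP//B3LYP-D3(BJ)/def2-SVP, in electronic energy in the gas phase, raises the barrier, counted from the separated molecules, by 4.5 kcal/mol. That functional again, now with the basis set of the first single point: going from B3LYP-D3(BJ)/def2-SVP to ωB97X-D/def2-TZVP//B3LYP-D3(BJ)/def2-SVP, in electronic energy in the gas phase, raises the barrier, counted from the separated molecules, by 10.1 kcal/mol. The remaining level brings in the third functional on that same basis set: going from B3LYP-D3(BJ)/def2-SVP to ωB97M-V/def2-TZVP//B3LYP-D3(BJ)/def2-SVP, in electronic energy in the gas phase, raises the barrier, counted from the separated molecules, by 7.6 kcal/mol.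

Now the barriers themselves, in the same sequence, starting from the geometry's own level. The starting value is a barrier of 15.4 kcal/mol at B3LYP-D3(BJ)/def2-SVP in the gas phase, in electronic energy, above the separated molecules. Next comes a barrier of 21.5 kcal/mol at B3LYP-D3(BJ)/def2-TZVP//B3LYP-D3(BJ)/def2-SVP in the gas phase, in electronic energy, above the separated molecules. The third entry is a barrier of 19.9 kcal/mol at ωB97X-D/def2-SVP//B3LYP-D3(BJ)/def2-SVP in the gas phase, in electronic energy, above the separated molecules. The fourth is a barrier of 25.5 kcal/mol at ωB97X-D/def2-TZVP//B3LYP-D3(BJ)/def2-SVP in the gas phase, in electronic energy, above the separated molecules. The series closes with a barrier of 23.0 kcal/mol at ωB97M-V/def2-TZVP//B3LYP-D3(BJ)/def2-SVP in the gas phase, in electronic energy, above the separated molecules.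

Now the reaction energies, for the whole change from `C=C/C=C/Cl` and `COC(=O)CC=O` to `COC(=O)C[C@H]1OCC=C[C@@H]1Cl`. Where does the product lie relative to the separated reactants at each level? The list opens with a reaction energy of -30.1 kcal/mol at B3LYP-D3(BJ)/def2-SVP in the gas phase, in electronic energy, between the separate, relaxed molecules of the two sides. Second comes a reaction energy of -22.1 kcal/mol at B3LYP-D3(BJ)/def2-TZVP//B3LYP-D3(BJ)/def2-SVP in the gas phase, in electronic energy, between the separate, relaxed molecules of the two sides. Third comes a reaction energy of -34.6 kcal/mol at ωB97X-D/def2-SVP//B3LYP-D3(BJ)/def2-SVP in the gas phase, in electronic energy, between the separate, relaxed molecules of the two sides. Fourth is a reaction energy of -27.1 kcal/mol at ωB97X-D/def2-TZVP//B3LYP-D3(BJ)/def2-SVP in the gas phase, in electronic energy, between the separate, relaxed molecules of the two sides. The list closes with a reaction energy of -29.9 kcal/mol at ωB97M-V/def2-TZVP//B3LYP-D3(BJ)/def2-SVP in the gas phase, in electronic energy, between the separate, relaxed molecules of the two sides.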